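Which bonds have to be made in `CC(C)O[C:9](=[O:5])[CH:3]=[C:4]=[O:6].C[C:8]#[CH:1]>>CC(C)O[c:9]1[o:5][c:8](C)[cH:1][c:4](=[O:6])[cH:3]1`? Two are new, O5-C8 and C4-C1, and the other changes are changes of bond order. As drawn, from left to right, this step is a [4+2] cycloaddition of an alpha-oxoketene with an alkyne to a 4H-pyran-4-one.

Look at the two molecules in turn. The alpha-oxoketene `CC(C)O[C:9](=[O:5])[CH:3]=[C:4]=[O:6]` has C3 double-bonded to C4, and C4 double-bonded to O6. C3 carries one hydrogen and is singly bonded to C9, the ester carbon. C9 holds the carbonyl oxygen O5 and the isopropoxy group. The chain O5, C9, C3, C4 is the four-atom unit that this molecule gives to the new ring. The alkyne `[CH:1]#[C:8]C` brings two atoms: C8, which carries the methyl group, and C1, which carries the terminal hydrogen. A triple bond joins those two.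

How do the ends meet? O5 joins C8, the methyl-bearing carbon of the alkyne, and C4 joins C1, the carbon with the hydrogen. And what happens to the bonds in between? O5-C9 drops to a single bond, and C3-C4 drops to a single bond too. C9-C3 rises to a double bond. C8-C1 goes from a triple bond to a double bond. Does anything break outright? Nothing does: each atom stays attached to every neighbour it had.

The product has a six-membered ring of O5, C8, C1, C4, C3 and C9, with O5 as the ring oxygen. C4 now bears O6 as the ring ketone, C9 the isopropoxy group, C8 the methyl group, and C1 and C3 one hydrogen each.

Counted from the separated molecules: electronic energies, gas phase, geometries from B3LYP-D3(BJ)/def2-SVP throughout. 20.0 kcal/mol at B3LYP/def2-SVP, 14.8 kcal/mol at B3LYP-D3(BJ)/def2-SVP: this step's barrier moves by -5.2 kcal/mol between the two. Its class, 127 steps computed alike, has a median of -6.0 kcal/mol for that change, with eight of ten from -6.9 kcal/mol to -5.2 kcal/mol: this step lies at the upper edge of that span. What to allow for on a next step of this class computed alike: 0.9 kcal/mol around the barrier at B3LYP/def2-SVP with the class's median added, as in eight of ten or more of these steps. This step's own sum, 14.0 kcal/mol, misses its barrier at B3LYP-D3(BJ)/def2-SVP by 0.8 kcal/mol: within the allowance; taken as it is, the barrier at B3LYP/def2-SVP misses that at B3LYP-D3(BJ)/def2-SVP by 5.2 kcal/mol; this step is one of the 127 steps counted. B3LYP-D3(BJ)/def2-SVP puts this step's barrier too low: on the same geometries ωB97M-V/def2-TZVP gives 22.6 kcal/mol.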